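Looking at `CC(=O)/[CH:1]=[N+:4](\C)[CH2-:7].N#C/[CH:3]=[CH:5]/C#N>>CC(=O)[C@@H:1]1[N:4](C)[CH2:7][C@H:5](C#N)[C@H:3]1C#N`, which bonds have to be made and broken, and how high is the barrier on the way there?

Start with the bonds. Two new bonds have to be made: C1-C3 forms and C7-C5 forms. C3-C5 drops to a single bond. Nothing in the drawing breaks outright.

Now read the partners one at a time. In the azomethine ylide, C1 carries the acetyl group and one hydrogen and is double-bonded to N4. N4 carries a methyl group and a formal positive charge, and it is also joined to C7, a methylene end with a formal negative charge. The ylide therefore offers a chain of three atoms, with C1 and C7 at its two ends. The second partner, fumaronitrile, offers two atoms, C3 and C5, joined by a double bond, and each of them carries one cyano group and one hydrogen. As drawn, the two cyano groups lie trans across that double bond.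

Now join the ends: C1 meets C3 and C7 meets C5. Walk round the product and you pass C1, C3, C5, C7 and N4, then return to C1. The product is a pyrrolidine, a five-membered ring of four carbons and one nitrogen. The double bond drawn between the acetyl-bearing carbon and the nitrogen is gone from the product, the nitrogen is a neutral tertiary amine, and neither formal charge remains. Three ring carbons are drawn as stereocentres in the product: the one with the acetyl group and the two with the cyano groups. In the transition state of this step, the acetyl carbonyl group lies s-cis to the reacting C1-N4 double bond.

Each number in a solvent rests on single points at the gas-phase geometries, in electronic energy at B3LYP-D3(BJ)/def2-SVP, and is set against the gas phase; the barrier is counted from the complex of the two partners; up to 0.5 kcal/mol counts as about the same. For this cycloaddition the calculation gives a barrier of 1.3 kcal/mol in the gas phase. The conductor-like model lowers the barrier by 0.8 kcal/mol in acetonitrile and lowers it by 0.4 kcal/mol in toluene: the second counts as about the same as in the gas phase. Both cyano groups stay attached at C3 and C5 in the product. SMD lowers the barrier by 1.1 kcal/mol in acetonitrile and lowers it by 0.5 kcal/mol in toluene: the second counts as about the same as in the gas phase. The conductor-like model and SMD lie within 0.5 kcal/mol of each other in the barrier, for each solvent. The acetyl group stays on C1 and the methyl group stays on N4 in the product. By charge is meant the IAO charge. The labelled atoms are C1, the acetyl-bearing carbon; N4, the middle atom of the ylide's chain; C7, the methylene end; and C3 and C5, the two cyano-bearing alkene carbons; at them C1-C3 forms, C7-C5 forms, and C3-C5 drops to a single bond. The labelled atoms bear about as much charge, whatever its sign, at the transition state as at the reactant end of the path. In every 100 steps computed alike whose labelled atoms bear about as much charge, signs aside, at the transition state, acetonitrile in the conductor-like model lowers the barrier in 51, raises it in 16 and leaves it about the same in 33: this step belongs to the 51 with the lower barrier; in SMD acetonitrile lowers this step's barrier.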